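`C[C@@:2]1([CH:6]=O)[CH:7]=[CH:3][CH:9]=[C:1]1C1CCCC1>>C[C:2]1=[CH:7][CH:3]=[CH:9][C@:1]1(C1CCCC1)[CH:6]=O`

`C[C@:2]1([CH:6]=O)[CH:7]=[CH:3][CH:9]=[C:1]1c1ccc([N+](=O)[O-])cc1>>C[C:2]1=[CH:7][CH:3]=[CH:9][C@@:1]1(c1ccc([N+](=O)[O-])cc1)[CH:6]=O`

Read from left to right, both reactions drawn here are of one class: each is a [1,5]-sigmatropic shift of an acyl group around a cyclopentadiene ring.

The same skeleton is present in the cyclopentyl member and the 4-nitrophenyl member: a cyclopentadiene ring of five carbons, whose one saturated ring carbon carries a methyl group and a formyl group. In both reactants this saturated carbon is C2, with C1 and C7 as its ring neighbours, and the ring double bonds lie between C3 and C7 and between C1 and C9. The formyl carbon is C6. In both reactions the C6-C1 bond forms and the C6-C2 bond breaks, which places the formyl group on the adjacent ring atom C1. Around the ring, C2-C7 rises to a double bond, C9-C3 rises to a double bond, C1-C9 drops to a single bond and C3-C7 drops to a single bond. The one group that differs stands on C1, an atom that gains a bond: the cyclopentyl member has a saturated five-carbon ring there, and the 4-nitrophenyl member has a benzene ring with a nitro group para to the point of attachment. Each product is a cyclopentadiene in which C1 is the saturated ring carbon, bearing the formyl group and the varied group, while the methyl group remains on C2, now a doubly bonded ring carbon.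

Both members' barriers are counted from the reactant at its lowest located minimum; the barriers are given at B3LYP-D3(BJ)/def2-SVP, in the gas phase, all of them; one set of geometries, from B3LYP-D3(BJ)/def2-SVP, serves both kinds of energy, and the harmonic frequencies come from there too; no lower barrier is named where the two lie within 1.0 kcal/mol; 298.15 K and 1 atm, ideal gas, are the conditions of the free energies. In electronic energy the calculation gives 13.8 kcal/mol for the cyclopentyl member and 17.5 kcal/mol for the 4-nitrophenyl member; between the two lies a gap of 3.7 kcal/mol, the cyclopentyl member being the lower. For the cyclopentyl member the barrier in free energy is 13.5 kcal/mol, for the 4-nitrophenyl member it is 16.9 kcal/mol; the gap is 3.4 kcal/mol, and the lower barrier is the cyclopentyl member's. From electronic energy to free energy the cyclopentyl member's barrier moves by -0.3 kcal/mol and the 4-nitrophenyl member's by -0.6 kcal/mol: the gap (the 4-nitrophenyl member's barrier less the cyclopentyl member's) goes from +3.7 kcal/mol to +3.4 kcal/mol and so moves by 0.3 kcal/mol. For the 155 pairs counted in this class, which 129 reactions make up, barriers move by 0.6 kcal/mol in the median, gaps by 0.5 kcal/mol, each taken without its sign; in eight of ten pairs the gap moves by 1.0 kcal/mol at most; 65 of the pairs have a gap that is called in electronic energy: in free energy the order is kept in 55 of these, turned round in none and too close to call in 10; the count takes in this pair too. For a further pair of this class, the gap in free energy is estimated as the gap in electronic energy, plus or minus 1.0 kcal/mol in eight cases of ten; the barriers themselves move somewhat further: 0.6 kcal/mol in the median against 0.5 kcal/mol, less than twice as far; how true the harmonic treatment is lies outside these numbers. The gap of this pair moves by 0.3 kcal/mol, which lies within the 1.0 kcal/mol that covers eight cases of ten; the pair's order holds: the cyclopentyl member has the lower barrier in electronic energy and in free energy.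

How often such an estimate holds was counted on some computed cases of the class; for further cases it may hold less often.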